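Take the structures as drawn before anything else: `C[Se@:4]([CH2:7][C:6](C(F)F)=[CH2:5])=[O:3]>>C[Se:4][O:3][CH2:5][C:6](C(F)F)=[CH2:7]`. What sits on the reacting atoms? Se4 carries a methyl group, the oxygen O3 and the methylene carbon C7. C7 is bonded to C6, and C6 bears a difluoromethyl group and a double bond to the methylene end C5. In the product, O3 stands between Se4 and C5, and C7 has become the methylene end.

What has to change to get there? C5-O3 forms and C7-Se4 breaks. C6-C7 rises to a double bond, C5-C6 drops to a single bond, and Se4-O3 drops to a single bond.

The step drawn here, read from left to right, is a [2,3]-sigmatropic rearrangement of an allylic sulfoxide or selenoxide (the Mislow-Evans type).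

A sceptic next asks where the structures behind any number come from. The saddle point and the minima on both sides were optimised at B3LYP-D3(BJ)/def2-SVP in gas phase, and every other level named below is a single point on those geometries. At the saddle point the reacting atoms form a ring of five atoms. Two questions stay open. How high is the barrier at the level of the geometries? How far does the number differ at each of the other levels?

Here the level is B3LYP-D3(BJ)/def2-SVP in the gas phase, energies are told in electronic energy and a barrier is measured from the reactant at its lowest located minimum, save where something else is named.

The starting value is an 11.3 kcal/mol barrier above the reactant at its lowest located minimum, in electronic energy at B3LYP-D3(BJ)/def2-SVP in the gas phase. A barrier is always a barrier at some level, and one value leaves the second question untouched. Two further levels keep the basis set of the geometries. The first of them brings an 11.6 kcal/mol barrier above the reactant at its lowest located minimum, in electronic energy at B3LYP/def2-SVP//B3LYP-D3(BJ)/def2-SVP in the gas phase. The second brings a 17.0 kcal/mol barrier above the reactant at its lowest located minimum, in electronic energy at ωB97X-D/def2-SVP//B3LYP-D3(BJ)/def2-SVP in the gas phase. Two more levels keep the functional of the geometries and differ in the basis set. One of these has a 10.8 kcal/mol barrier above the reactant at its lowest located minimum, in electronic energy at B3LYP-D3(BJ)/6-31G(d)//B3LYP-D3(BJ)/def2-SVP in the gas phase. The other has a 13.3 kcal/mol barrier above the reactant at its lowest located minimum, in electronic energy at B3LYP-D3(BJ)/def2-TZVP//B3LYP-D3(BJ)/def2-SVP in the gas phase.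

The same doubt applies at the other end of the path. What separates the product from the reactant, level by level? The starting value here is a -16.2 kcal/mol reaction energy between the reactant and the product, each at its lowest located minimum, in electronic energy at B3LYP-D3(BJ)/def2-SVP in the gas phase. On the shared basis set comes a -17.4 kcal/mol reaction energy between the reactant and the product, each at its lowest located minimum, in electronic energy at B3LYP/def2-SVP//B3LYP-D3(BJ)/def2-SVP in the gas phase. Its neighbour on that basis set brings a -17.7 kcal/mol reaction energy between the reactant and the product, each at its lowest located minimum, in electronic energy at ωB97X-D/def2-SVP//B3LYP-D3(BJ)/def2-SVP in the gas phase. The two remaining levels have a -15.9 kcal/mol reaction energy between the reactant and the product, each at its lowest located minimum, in electronic energy at B3LYP-D3(BJ)/6-31G(d)//B3LYP-D3(BJ)/def2-SVP in the gas phase, and then a -10.0 kcal/mol reaction energy between the reactant and the product, each at its lowest located minimum, in electronic energy at B3LYP-D3(BJ)/def2-TZVP//B3LYP-D3(BJ)/def2-SVP in the gas phase.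

What remains to be asked is how far each barrier lies from the starting value, taking the levels in the order used so far. For the first level, going from B3LYP-D3(BJ)/def2-SVP to B3LYP/def2-SVP//B3LYP-D3(BJ)/def2-SVP, in electronic energy in the gas phase, moves the barrier, counted from the reactant at its lowest located minimum, by 0.3 kcal/mol: the two values count as about the same. For the second, going from B3LYP-D3(BJ)/def2-SVP to ωB97X-D/def2-SVP//B3LYP-D3(BJ)/def2-SVP, in electronic energy in the gas phase, raises the barrier, counted from the reactant at its lowest located minimum, by 5.7 kcal/mol. Among the levels that differ in basis set, going from B3LYP-D3(BJ)/def2-SVP to B3LYP-D3(BJ)/6-31G(d)//B3LYP-D3(BJ)/def2-SVP, in electronic energy in the gas phase, moves the barrier, counted from the reactant at its lowest located minimum, by 0.5 kcal/mol: the two values count as about the same. For the remaining one, going from B3LYP-D3(BJ)/def2-SVP to B3LYP-D3(BJ)/def2-TZVP//B3LYP-D3(BJ)/def2-SVP, in electronic energy in the gas phase, raises the barrier, counted from the reactant at its lowest located minimum, by 2.0 kcal/mol.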